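`C[SiH:5](C)[C:8](c1ccc(F)cc1)=[O:4]>>C[SiH:5](C)[O:4][C:8]c1ccc(F)cc1`

`C[SiH:5](C)[C:8](c1ccncc1)=[O:4]>>C[SiH:5](C)[O:4][C:8]c1ccncc1`

Read from left to right, both reactions drawn here are of one class: each is a 1,2-shift of silicon from carbon to oxygen in an acylsilane.

The single change between the two structures is the ring on C8: a benzene ring with a fluorine atom at the position para to C8 in the 4-fluorophenyl member, and a pyridine ring with its nitrogen atom at that same position in the 4-pyridyl member. Each reactant is an acylsilane in which the carbonyl carbon C8 holds a double bond to O4, a single bond to the silicon atom Si5 and a single bond to the ring, while Si5 also bears two methyl groups and one hydrogen atom. The changed group stands directly on C8, an atom that gives up a bond in the reaction, and the atom that tells the two rings apart lies across the ring from C8. In both reactions Si5-O4 forms, Si5-C8 breaks, and C8-O4 drops to a single bond. The methyl groups and the hydrogen atom stay on Si5. Each product is a siloxycarbene: O4 bridges Si5 and C8, and C8 carries two bonds, one to O4 and one to the ring.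

Both members' barriers are counted from the reactant at its lowest located minimum; a gap is called only where it is larger than 1.0 kcal/mol; electronic energy and the gas phase hold for every barrier here; the energies at both levels rest on the geometries optimised at B3LYP-D3(BJ)/def2-SVP. For the 4-fluorophenyl member the barrier at B3LYP-D3(BJ)/def2-SVP is 35.8 kcal/mol, for the 4-pyridyl member it is 37.3 kcal/mol; between the two lies a gap of 1.5 kcal/mol, the 4-fluorophenyl member being the lower. The 4-fluorophenyl member comes to a barrier of 28.6 kcal/mol at ωB97M-V/def2-TZVP, the 4-pyridyl member to one of 30.4 kcal/mol; the 4-fluorophenyl member's is the lower by 1.8 kcal/mol. From B3LYP-D3(BJ)/def2-SVP to ωB97M-V/def2-TZVP the 4-fluorophenyl member's barrier moves by -7.2 kcal/mol and the 4-pyridyl member's by -6.9 kcal/mol; the gap between the two, counted as the 4-pyridyl member's barrier less the 4-fluorophenyl member's, changes from +1.5 kcal/mol to +1.8 kcal/mol, by 0.3 kcal/mol. Among 98 counted pairs that 80 reactions of the class form, barriers move by 6.8 kcal/mol in the median, gaps by 0.5 kcal/mol, each taken without its sign; in eight of ten pairs the gap moves by 1.0 kcal/mol at most; of the 60 pairs whose gap is called at B3LYP-D3(BJ)/def2-SVP, the order is kept at ωB97M-V/def2-TZVP by 54, turned round by none and too close to call for 6; the count holds this pair too. For a further pair of this class, what the gap is at B3LYP-D3(BJ)/def2-SVP serves as the estimate at ωB97M-V/def2-TZVP, and 1.0 kcal/mol is what eight of ten keep within; a single barrier is another matter: its median move, 6.8 kcal/mol, is at least twice the gap's, 0.5 kcal/mol; these numbers leave aside how near either level comes to the truth. The gap of this pair moves by 0.3 kcal/mol, which lies within the 1.0 kcal/mol of eight in ten; the pair's order holds: the 4-fluorophenyl member has the lower barrier at B3LYP-D3(BJ)/def2-SVP and at ωB97M-V/def2-TZVP.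

How often such an estimate holds was counted on some computed cases of the class; for further cases it may hold less often.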